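Take the structures as drawn, class, and look at what surrounds the reacting atoms: `C(=O)(O)c1cc(ccc1)/C=C1\SC(N([CH2:8]C(OCC)=O)C1=O)=O.[N:9]1([O:1])C(c2c(C1=O)cccc2)=O>>c1ccc(cc1C(O)=O)/C=C1\SC(=O)N([CH:8]C(OCC)=O)C1=O.c1cccc2C([N:9]([OH:1])C(=O)c12)=O`. C8 carries H8, an ester group and the ring nitrogen of the substrate, and that nitrogen stands between two ring carbonyl groups. On the other side, O1 sits on N9 of the phthalimide oxyl, and N9 also stands between two carbonyl groups. Which bonds have to change? C8-H8 breaks and H8-O1 forms.

This is a hydrogen atom transfer to the phthalimide N-oxyl radical.

What should you expect from these groups? The forecaster was shown the structures, the bonds that change, the method and the questions, and no number. The forecaster reasoned that the ester carbonyl would delocalise the new radical on C8. The forecaster judged that the ring nitrogen would offer only muted help, since its lone pair should be drawn into the two ring carbonyls. The forecaster thought that C8-H8 would be weakened less than in a simple amide. The forecaster expected the H8-O1 bond of the hydroxy imide to be rather weak for its kind. The forecaster reasoned that an electrophilic oxyl would get poor polar assistance from an electron-poor carbon; it argued that this would push the barrier up. For the transition state you should then expect a central structure. The forecaster reasoned that H8-O1 would be intrinsically the shorter of the two bonds at a similar degree of progress.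

So what does the transition state look like? The optimised structure shows lengths of 1.17 Å for H8-O1 and 1.37 Å for C8-H8 at the saddle. The forecast of 1.22 Å for H8-O1 was 0.05 Å too long. As for the carbon side, the forecast of 1.31 Å for C8-H8 lay 0.06 Å too short. For scale, the reactant shows C8-H8 measuring 1.09 Å at the start of the path, and the product shows H8-O1 at 0.98 Å at the path's product end.

What about the bond that holds O1 to its ring? The computation finds an N9-O1 separation of 1.25 Å at the reactant end of the path, N9-O1 at 1.32 Å at the saddle and N9-O1 at 1.36 Å at the end of the path.

Now, how high is the climb? The measure is gas-phase free energy (298 K, 1 atm, low modes after Grimme), from the two partners' complex. Coordinates and energies were taken from OrbMol v2 (a neural network potential). The potential mimics ωB97M-V with def2-TZVPD. Each electronic energy includes a correction from a small network taught on like steps at the potential's target DFT level. The transfer of H8 costs a 24.7 kcal/mol barrier. The blind guess of 16.0 kcal/mol for the barrier was 8.7 kcal/mol too low. The start is one located arrangement of the partners, in one conformer, which need not be the lowest.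

And where does the step finish? The balance of the transfer is an energy change of 12.6 kcal/mol between the minima at either end, with the products together as one complex. The drawing leaves out a hydrogen bond from the former H8 to an ester oxygen, present at the end. Thermal terms come from the uncorrected potential.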